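How far does the barrier of `C[SiH:1](C)[O:8]/[CH:5]=[CH:7]\[C:3](c1ncco1)=[O:6]>>C[SiH:1](C)[O:6]/[C:3](c1ncco1)=[CH:7]\[CH:5]=[O:8]` depend on the kind of calculation behind it?

Begin with the bonds that have to be made and broken: O6-Si1 forms and O8-Si1 breaks. As drawn, from left to right, this step is a 1,5-shift of a silyl group between the two oxygens of a silyl enol ether of a 1,3-dicarbonyl compound. Now read the reactant along its chain. Si1 bears two methyl groups and a hydrogen, and its fourth bond goes to O8, the oxygen of the enol ether. O8 sits on C5, a carbon that carries one hydrogen and is double-bonded to C7. C7 also carries one hydrogen and is joined by a single bond to C3. C3 is the carbonyl carbon of a ketone: O6 is its double-bonded oxygen, and its remaining bond goes to an oxazole ring. That five-membered ring is attached through its carbon between the ring nitrogen and the ring oxygen, and none of its bonds is among those that change. As drawn, O8 and C3 stand cis across the double bond between C5 and C7.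

Four further bonds change along the chain between the two oxygens. C3-C7 rises to a double bond, and C5-O8 rises to a double bond. O6-C3 drops to a single bond, and C7-C5 drops to a single bond.

The product carries the dimethylsilyl group on O6. C3 now bears O6, the oxazole ring and the new double bond to C7, while C5 is an aldehyde carbon with O8 as its carbonyl oxygen. O6 and C5 stand cis across the new double bond.

Barriers from the reactant at its lowest located minimum, in electronic energy, in the gas phase, on geometries optimised at B3LYP-D3(BJ)/def2-SVP. This step's barrier is 8.9 kcal/mol at B3LYP-D3(BJ)/def2-SVP and 9.3 kcal/mol at ωB97M-V/def2-TZVP: it moves by +0.4 kcal/mol. That move has a median of +0.1 kcal/mol in its class (49 steps computed alike) and runs from -0.5 kcal/mol to +0.5 kcal/mol in eight of ten: this step lies inside that span. A small median move, +0.1 kcal/mol: on a next step of this class computed alike allow for 0.6 kcal/mol around the barrier at B3LYP-D3(BJ)/def2-SVP with the median added: so near the sum came to the barrier at ωB97M-V/def2-TZVP in eight of ten or more of these steps. This step's own sum, 9.0 kcal/mol, misses its barrier at ωB97M-V/def2-TZVP by 0.3 kcal/mol: within the allowance.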